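`N#Cc1cccc([C:4]#[N+:2][CH2-:9])c1.N#CC[N:5]=[CH2:6]`

C4-C6 and C9-N5 are the two bonds that have to form in `N#Cc1cccc([C:4]#[N+:2][CH2-:9])c1.N#CC[N:5]=[CH2:6]>>N#CC[N:5]1[CH2:9][N:2]=[C:4](c2cccc(C#N)c2)[CH2:6]1`. As drawn, nothing has to break outright, while C6-N5 drops to a single bond and N2-C4 drops from a triple to a double bond. As drawn, from left to right, this step is a 1,3-dipolar cycloaddition of a nitrile ylide to an imine. Partner A is `[CH2-:9][N+:2]#[C:4]c1cccc(C#N)c1`, which bears N2, C4 and C9, and partner B is `[CH2:6]=[N:5]CC#N`, which bears N5 and C6. C4 carries the benzene ring with its cyano group, and C9 is a methylene end. On partner B, C6 is a methylene end as well, and N5 bears a methylene group with a cyano group on it. Joining these ends closes a five-membered ring in the product.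

What has to be known? How long are the two forming bonds at the transition state? How far has each come? What does it cost to bring the two partners into that shape?

The optimised structure of the transition state has 2.20 Å for C4-C6 and 2.50 Å for C9-N5 at the transition state. The path ends with C4-C6 at 1.52 Å at the product end of the path and C9-N5 at 1.47 Å. Length is one measure, and how far a bond has come needs a second one: the charges are IAO charges and the bond orders are of Wiberg's kind, in the IAO basis, at B3LYP-D3(BJ)/def2-SVP. The transition state carries a C4-C6 bond order of 0.32 at the transition state and a C9-N5 bond order of 0.20. C4-C6 has made 32% of its change in bond order, and C9-N5 has made 21% of its change in bond order. On average the two forming bonds stand at 27% of their change in bond order. How even is the progress of the two? The structure has a synchronicity of 0.79 at the transition state. What of the carbon-nitrogen double bond of partner B, and of the bond from N2 to C9? The same structure holds a C6-N5 bond order of 1.65 at the transition state and a C9-N2 bond order of 1.52. Where on the path does this place the structure? The saddle point is early.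

Does charge move at the two ends of C4-C6? C4 pairs -0.11 e on C4 at the reactant end of the path with 0.08 e on C4 at the transition state. C6 pairs -0.10 e on C6 at the reactant end of the path with -0.13 e on C6 at the transition state.

What does the bending of each partner cost? Unless something else is named, an energy here is a free energy (low modes after Grimme, 1 M) at ωB97M-V/def2-TZVP on geometries from B3LYP-D3(BJ)/def2-SVP in the gas phase and a barrier is counted from the separated molecules. In the calculation, the electronic distortion energy of partner A at B3LYP-D3(BJ)/def2-SVP in the gas phase, 11.5 kcal/mol, is larger than that of partner B, 6.7 kcal/mol. Against this stands an electronic interaction energy of -19.7 kcal/mol between the two distorted partners at the transition state at B3LYP-D3(BJ)/def2-SVP in the gas phase.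

How high is the barrier? The calculation gives a barrier of 15.6 kcal/mol in free energy (low modes after Grimme, 1 M) above the separated molecules at ωB97M-V/def2-TZVP//B3LYP-D3(BJ)/def2-SVP in the gas phase. Where does the step end? It ends with a reaction energy of -52.6 kcal/mol in free energy (low modes after Grimme, 1 M) between the separate, relaxed molecules of the two sides at ωB97M-V/def2-TZVP//B3LYP-D3(BJ)/def2-SVP in the gas phase.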